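What do we mean by "the barrier" of this step, when one saddle point can carry several numbers?

Let us start with the bonds in `CO[C@@]1(C)C[C@@H:5]2[CH:3]=[N:2][C@H:7]1[N:1]=[N:8]2>>CO[C@@]1(C)C[CH:5]=[CH:3][N:2]=[CH:7]1.[N:8]#[N:1]`: C5-N8 and N1-C7 break. In the same step, C5-C3 rises to a double bond, C7-N2 rises to a double bond, N2-C3 drops to a single bond, and N8-N1 rises to a triple bond. Nothing new is joined: every pair of atoms that changes its bond is already bonded in the reactant. The carbon carrying the methoxy and methyl groups takes no part in these changes, and the two products are the six-membered ring `CO[C@]1(C)C=NC=CC1` and `N#N`.

As drawn, from left to right, this step is a retro-Diels-Alder loss of dinitrogen from the bicyclic adduct of an azine and an alkene.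

Two questions are open now. How high is the climb between these structures? And does that figure stay put when the method changes?

Keep one idea in mind. A barrier is a difference between two energies, that of the saddle point and that of a starting point. Change the kind of energy, the starting point or the method, and the difference takes another value while the saddle point stays the same one. Each value is correct for its own choice. A number alone says too little, and we name its choices each time.

Here is the choice we begin with. Unless something else is named, an energy here is an electronic energy at ωB97M-V/def2-TZVP on geometries from B3LYP-D3(BJ)/def2-SVP in the gas phase, and a barrier is counted from the reactant at its lowest located minimum. With that settled, this step faces a 10.8 kcal/mol barrier in electronic energy above the reactant at its lowest located minimum at ωB97M-V/def2-TZVP//B3LYP-D3(BJ)/def2-SVP in the gas phase.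

Now keep the geometries and vary only the method. Every structure stays as it was, and only its energy is taken again. The barrier in electronic energy above the reactant at its lowest located minimum in the gas phase, always with the saddle point and the minima on both sides as optimised at B3LYP-D3(BJ)/def2-SVP, comes to 7.6 kcal/mol at B3LYP-D3(BJ)/def2-SVP, 7.1 kcal/mol at B3LYP/6-31G(d), 9.7 kcal/mol at M06-2X/6-311+G(d,p), 11.3 kcal/mol at ωB97X-D/6-311+G(d,p) and 10.8 kcal/mol at ωB97M-V/def2-TZVP.

Next, measure these against the method that produced the geometries, one at a time. In electronic energy in the gas phase, the change from B3LYP-D3(BJ)/def2-SVP to B3LYP/6-31G(d)//B3LYP-D3(BJ)/def2-SVP moves the barrier, counted from the reactant at its lowest located minimum, by 0.5 kcal/mol, which counts as about the same. Next, in electronic energy in the gas phase, the change from B3LYP-D3(BJ)/def2-SVP to M06-2X/6-311+G(d,p)//B3LYP-D3(BJ)/def2-SVP raises the barrier, counted from the reactant at its lowest located minimum, by 2.1 kcal/mol. Last of the three, in electronic energy in the gas phase, the change from B3LYP-D3(BJ)/def2-SVP to ωB97X-D/6-311+G(d,p)//B3LYP-D3(BJ)/def2-SVP raises the barrier, counted from the reactant at its lowest located minimum, by 3.7 kcal/mol.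

Where does the step lead? Its two ends are the bicyclic reactant and the pair of products. The calculation assigns the step a reaction energy in electronic energy between the minima at the two ends of the path at B3LYP-D3(BJ)/def2-SVP in the gas phase that comes to -32.1 kcal/mol. Beside it stands a reaction energy in electronic energy between the minima at the two ends of the path at ωB97M-V/def2-TZVP//B3LYP-D3(BJ)/def2-SVP in the gas phase that comes to -34.6 kcal/mol.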